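How high is the barrier of the step drawn below, and how long are its two forming bonds at the transition state?

The reaction as drawn is `C(/C=C/C#CC#C[C:4]#[CH:6])=C\[C@@H](O)C.[N+:2](=[N-:8])=[N:9]c1ccc(OC)cc1>>O[C@H](/C=C/C=C/C#CC#C[c:4]1[cH:6][n:9](-c2ccc(OC)cc2)[n:2][n:8]1)C`. The substrate ends in a run of three triple bonds, and the terminal one joins C4 to C6, with a hydrogen on C6. Further along the chain stand two carbon-carbon double bonds and a carbon bearing a hydroxyl group and a methyl group. In the anisyl azide, the nitrogen chain N9, N2, N8 is attached to the ring through N9, and a methoxy group stands opposite it on the ring. Two bonds form, C6-N9 and C4-N8. The product holds a five-membered triazole ring. The aryl group sits on N9 and the chain on C4.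

In kind, the step is a cycloaddition of an azide to a terminal alkyne that gives the 1,4-triazole.

The forecaster was given the drawings, the bonds that change, the method and the questions, and no number. The forecaster reasoned that bending the azide and the alkyne away from linearity would be the main cost. That cost should be repaid only late in the step. The forecaster argued that the diyne on C4 would act as a mild acceptor and that the methoxyaryl group would raise the azide's filled orbitals slightly. Those two effects should lower the barrier. The forecaster assumed that a weak attraction between the long polyyne and the aryl ring would add some of the cost back. On the two lengths, the forecaster reasoned that the terminal N8 would carry much of the azide's reactive density, so its bond to C4 should run ahead. The forecaster thought that N9 would keep its conjugation with the ring and engage later. The forecaster concluded that C4-N8 would be the shorter of the two forming bonds at the saddle point.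

A neural network potential named OrbMol v2 yielded both energies and geometries. The potential was trained to match ωB97M-V with def2-TZVPD. Energies and geometries both carry a correction from a small network trained on related steps at the potential's target DFT level. The scale is gas-phase electronic energy, from the partners' complex.

For the height of this step, the calculation shows a barrier that comes to 23.1 kcal/mol. The blind guess of 20.5 kcal/mol for the barrier lay 2.6 kcal/mol too low. The overall energy balance of the step is an energy change of -66.1 kcal/mol between the path's two minima. The start is one located arrangement of the partners, in one conformer, which need not be the lowest.

The new ring shows C6-N9 of length 1.35 Å at the path's product end and C4-N8 measuring 1.37 Å at the product end.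

GFN2-xTB yielded charges and Wiberg bond orders. Among the bonds of the two reactants, the optimised saddle structure has a bond order of 2.43 for C6-C4 at the saddle point, a bond order of 1.43 for N9-N2 and a bond order of 2.12 for N2-N8. The two new contacts carry a bond order of 0.27 for C6-N9 and a bond order of 0.21 for C4-N8.

Of the lengths asked about, the same structure has C6-N9 at 2.05 Å at the saddle point. The forecast of 2.20 Å for C6-N9 proved 0.15 Å too long. The other length asked about is C4-N8 measuring 2.26 Å at the saddle point. The guess of 2.13 Å for C4-N8 was 0.13 Å too short. The forecast that C4-N8 would be the shorter of the two forming bonds did not hold.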